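In `CC(C)/[N:9]=[C:8](\C)[N-:2][N+:7]#[C:1]c1cccc(F)c1>>CC(C)[n:9]1[c:8](C)[n:2][n:7][c:1]1-c1cccc(F)c1`, three different groups sit on or next to the reacting atoms. C1 bears a fluorophenyl group, with the fluorine meta to the point of attachment, and is triply bonded to N7, which holds the formal positive charge. N2, the next atom along the chain, holds the formal negative charge. C8 bears a methyl group and is doubly bonded to N9, and N9 carries an isopropyl group. The two ends of this chain, C1 and N9, are the atoms that must join. C1-N9 is the one new bond, and it closes a ring of five atoms: C1, N7, N2, C8 and N9. In the product as drawn, C1-N7 drops from a triple to a double bond, N2-C8 rises to a double bond and C8-N9 drops to a single bond, while each of the three groups stays on its atom.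

The step drawn here, read from left to right, is a ring closure of an N-imidoyl nitrile imine to a 4H-1,2,4-triazole.

What remains open can be asked in numbers. How high is the saddle point of this closure, how much energy lies between reactant and product, and how far do these two figures differ from one level of theory to another? The saddle point and the minima on both sides were optimised at B3LYP-D3(BJ)/def2-SVP in the gas phase, and every other level here is a single point on those structures.

The level is B3LYP-D3(BJ)/def2-SVP in the gas phase, the energies are given in electronic energy and a barrier is counted from the reactant at its lowest located minimum, unless something else is named. The closure faces a 4.1 kcal/mol barrier in electronic energy above the reactant at its lowest located minimum at B3LYP-D3(BJ)/def2-SVP in the gas phase. Carried through to the product, the step has a reaction energy that comes to -53.4 kcal/mol in electronic energy between the reactant and the product, each at its lowest located minimum at B3LYP-D3(BJ)/def2-SVP in the gas phase.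

Two single-point levels remain, with one functional and two different basis sets. The first of them gives the closure a 5.3 kcal/mol barrier in electronic energy above the reactant at its lowest located minimum at M06-2X/6-311+G(d,p)//B3LYP-D3(BJ)/def2-SVP in the gas phase. For the whole step, the same level gives a reaction energy that comes to -59.2 kcal/mol in electronic energy between the reactant and the product, each at its lowest located minimum at M06-2X/6-311+G(d,p)//B3LYP-D3(BJ)/def2-SVP in the gas phase. Set against B3LYP-D3(BJ)/def2-SVP, M06-2X/6-311+G(d,p)//B3LYP-D3(BJ)/def2-SVP raises the barrier, counted from the reactant at its lowest located minimum, by 1.2 kcal/mol; both barriers are in electronic energy in the gas phase.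

The second basis set comes next, and the calculation places the closure at a 5.9 kcal/mol barrier in electronic energy above the reactant at its lowest located minimum at M06-2X/def2-TZVP//B3LYP-D3(BJ)/def2-SVP in the gas phase. The step as a whole comes out with a reaction energy that comes to -57.5 kcal/mol in electronic energy between the reactant and the product, each at its lowest located minimum at M06-2X/def2-TZVP//B3LYP-D3(BJ)/def2-SVP in the gas phase. Set against B3LYP-D3(BJ)/def2-SVP, M06-2X/def2-TZVP//B3LYP-D3(BJ)/def2-SVP raises the barrier, counted from the reactant at its lowest located minimum, by 1.8 kcal/mol; both barriers are in electronic energy in the gas phase.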